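Here is the step, and your eye goes straight to the groups on and next to its reacting atoms: `C[C:7](=O)[N:5](O)/[CH:1]=[CH:3]\C>>C[C:7](=O)[CH:3](C)/[CH:1]=[N:5]\O`. Its class: steps of two public data sets, computed anew, in which bonds between the same elements form, break and change their order in the same pattern.

Start with N5: what does it carry? Three groups, as drawn: a hydroxyl group, the acetyl group through its carbonyl carbon C7, and a propenyl chain through C1. The reactant is an amide whose nitrogen also bears that hydroxyl group and that chain. And C7? Beside N5 it bears a carbonyl oxygen and a methyl group. What about the chain? C1 bears one hydrogen and stands in a double bond to C3, and C3 bears one hydrogen and a methyl group.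

Which bonds change? The C7-N5 bond breaks and the C3-C7 bond forms, and the acetyl group passes from N5 to C3, the two atoms with C1 between them. In the same step, the C1-N5 bond rises to a double bond and the C3-C1 bond drops to a single bond. Does any hydrogen change its atom? None does, as drawn. What do the reacting atoms make at the saddle point? They form a ring of four atoms: C3, C1, N5 and C7.

And the product? Its new features are a carbon-carbon bond at C3, which now bears the acetyl group, the methyl group, one hydrogen and C1, and an oxime unit, in which C1 bears one hydrogen and a double bond to N5, and N5 bears the hydroxyl group.

Electronic energies in the gas phase, barriers from the minimum at the reactant end of the path; both levels on geometries from B3LYP-D3(BJ)/def2-SVP. From B3LYP/def2-SVP to B3LYP-D3(BJ)/def2-SVP this step's barrier goes from 66.1 kcal/mol to 64.0 kcal/mol: by -2.1 kcal/mol. The class's own record, 196 steps computed alike: a median move of -0.1 kcal/mol, eight of ten from -1.3 kcal/mol to +0.7 kcal/mol: this step lies under the lower end of that span. Between B3LYP/def2-SVP and B3LYP-D3(BJ)/def2-SVP the class's median move is small, -0.1 kcal/mol: on a next step of this class computed alike it is the allowance that counts: 1.2 kcal/mol around the barrier at B3LYP/def2-SVP with the median added, as in eight of ten or more of these steps. For this step the sum did not come within the allowance: 66.0 kcal/mol, 2.0 kcal/mol from its barrier at B3LYP-D3(BJ)/def2-SVP; taken as it is, the barrier at B3LYP/def2-SVP misses that at B3LYP-D3(BJ)/def2-SVP by 2.1 kcal/mol; this step is itself among the 196 steps counted.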